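A: Start with the ring in `C[C@@H:6]1[CH:9]=[C:4](CC#N)[CH2:5][C:2]1=[O:3]`. C2 is the carbonyl carbon, double-bonded to O3 and joined to C6 and C5. C6 carries a methyl group and one hydrogen, and it is a stereocentre. C5 is a plain methylene. The two remaining ring atoms, C9 and C4, share the ring's double bond. C9 carries one hydrogen, and C4 carries the cyanomethyl group.

B: The carbonyl carbon has a substituted neighbour on one side and an unsubstituted one on the other. Does the cyano group touch anything that changes?

A: Reading the drawn reaction, every bond of the cyanomethyl group stays as it is. The changes lie in the ring. C6-C2 breaks and C5-C2 breaks. C2 leaves with O3 as carbon monoxide, `[C-:2]#[O+:3]`. In the same step C6-C9 rises to a double bond, C4-C5 rises to a double bond and C9-C4 drops to a single bond. As drawn, O3 ends up triple-bonded to C2.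

B: What remains of the ring, then?

A: An open chain with two double bonds joined by C9-C4. C5 becomes a methylene end, and C6 stops being a stereocentre in either product.

B: If both paths change the same bonds, where is the fork?

A: At the new double bond between C6 and C9. The methyl group on C6 can end up on the same side as C4 or on the opposite side, and the hydrogen on C6 takes the other position. The first case is the Z-alkene path, which leads to `C=C(/C=C\C)CC#N`. The second is the E-alkene path, which leads to `C=C(/C=C/C)CC#N`. The reactant and the list of changing bonds are shared, and the two paths differ by name and by the alkene they leave.

B: What did the forecaster, working from the structures alone, make of that fork?

A: The forecaster reasoned that the whole difference would rest on the methyl group on C6. It reasoned that C5 would impose no choice of its own. On the E-alkene path the methyl group would swing outward, away from the departing carbon monoxide and the cyanomethyl group. On the Z-alkene path it would swing inward past both, though the forecaster was mistaken about the cyanomethyl group, which points away from the ring while an inward methyl group turns towards C5. The forecaster expected that the E-alkene path would have the lower barrier. It expected a gap of the size that a methyl group forced inward would bring. Unless something else is named, an energy here is an electronic energy at ωB97M-V/def2-TZVP on geometries from B3LYP-D3(BJ)/def2-SVP in the gas phase, and a barrier is counted from the reactant at its lowest located minimum. On the direction, the blind forecast that the E-alkene path would have the lower barrier holds: the barrier in electronic energy above the reactant at its lowest located minimum at ωB97M-V/def2-TZVP//B3LYP-D3(BJ)/def2-SVP in the gas phase on the Z-alkene path, 60.5 kcal/mol, is higher than that on the E-alkene path, 54.9 kcal/mol. The blind forecast of 3.0 kcal/mol for the gap by which the E-alkene path would lie below the other, both barriers taken in electronic energy above the reactant at its lowest located minimum at ωB97M-V/def2-TZVP//B3LYP-D3(BJ)/def2-SVP in the gas phase, came out 2.6 kcal/mol too small.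

B: Put the pair side by side for me.

A: The E-alkene path is favoured over the Z-alkene path, of the paths computed. In the calculation, the barrier in electronic energy above the reactant at its lowest located minimum at ωB97M-V/def2-TZVP//B3LYP-D3(BJ)/def2-SVP in the gas phase of the E-alkene path lies 5.6 kcal/mol below that of the Z-alkene path.

B: What do the two transition states show? How far have the breaking bonds come, and where does the charge sit?

A: Take bond orders and charges at the two saddle points. The bond orders are of Wiberg's kind, in the IAO basis and the charges are IAO charges, at B3LYP-D3(BJ)/def2-SVP. The two paths are about the same in the share of its change in bond order that C6-C2 has made, the share of its change in bond order that C5-C2 has made, the charge on C6, the charge on C5 and the charge on C2, all at the transition state.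

B: And inside the E-alkene transition state, how do the two breaking bonds stand to each other?

A: At the E-alkene transition state, C6-C2 and C5-C2 are about equally far along.

B: Now look past the saddle points, at the two product sides. What separates those?

A: Each side holds one alkene and carbon monoxide, and the reaction energy in electronic energy between the separate, relaxed molecules of the two sides at ωB97M-V/def2-TZVP//B3LYP-D3(BJ)/def2-SVP in the gas phase on the Z-alkene path, 26.4 kcal/mol, is higher than that on the E-alkene path, 23.1 kcal/mol.

B: And the barriers at the level used for the geometries?

A: There, the barrier in electronic energy above the reactant at its lowest located minimum at B3LYP-D3(BJ)/def2-SVP in the gas phase on the E-alkene path, 52.1 kcal/mol, is lower than that on the Z-alkene path, 57.3 kcal/mol.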